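`FC(F)(F)c1cccc(-[n:9]2[n:8][n:3][c:5](C(F)(F)F)[n:2]2)c1`

A trifluoromethyl group sits on C5 of the reactant, and N9 carries a phenyl ring with a second trifluoromethyl group meta to N9: `FC(F)(F)c1cccc(-[n:9]2[n:8][n:3][c:5](C(F)(F)F)[n:2]2)c1>>FC(F)(F)c1cccc([N-:9][N+:2]#[C:5]C(F)(F)F)c1.[N:8]#[N:3]`. The step drawn here, read from left to right, is a loss of dinitrogen from a 2,5-disubstituted tetrazole to a nitrile imine. In the reactant, N9, N8, N3, C5 and N2 make up a five-membered ring of four nitrogen atoms and one carbon atom, linked in that sequence and closed by the bond between N2 and N9. C5 stands between N3 and N2, and N9 stands between N8 and N2. The substituted nitrogen N9 has N8 as a ring neighbour, and the substituted carbon C5 has N3 as a ring neighbour. N8 and N3 are adjacent and carry no substituent, and N2 carries none either. Two ring bonds break in this step: C5-N3 and N9-N8. Each of them joins a substituted ring atom to one atom of the pair N8 and N3. Breaking both opens the ring and frees that pair as the separate diatomic molecule `[N:8]#[N:3]`, in which N8-N3 is drawn as a triple bond. The other fragment is the open chain `FC(F)(F)[C:5]#[N+:2][N-:9]c1cccc(C(F)(F)F)c1`. The phenyl ring and both trifluoromethyl groups are drawn unchanged on the two sides, with the aryl group on N9 and the trifluoromethyl group on C5. New in this chain are the triple bond drawn for C5-N2, the positive formal charge on N2 and the negative formal charge on N9. Counted from the reactant at its lowest located minimum; in this class one molecule passes through the saddle point; all at B3LYP-D3(BJ)/def2-SVP in the gas phase, the geometries and harmonic frequencies too. Zero-point energy is what a molecule's vibrations keep at absolute zero; a barrier takes in its change from starting point to saddle point. This reaction's barrier: 39.2 kcal/mol in electronic energy, 35.6 kcal/mol with zero-point energy; the correction is -3.6 kcal/mol. In the 197 reactions counted for this class the median correction is -3.7 kcal/mol, four in five from -3.9 kcal/mol to -3.6 kcal/mol. Taking 3.7 kcal/mol off the electronic barrier of each of these reactions gave the one with zero-point energy to within 0.2 kcal/mol in at least four cases in five: the margin to keep. 39.2 kcal/mol less 3.7 kcal/mol leaves 35.5 kcal/mol; computed: 35.6 kcal/mol; the gap, 0.1 kcal/mol, lies inside the margin.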